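Start with the groups on the reacting atoms in the drawing: `C[C:7](C)=[N+:8]=[N-:3].C[C:6](C=O)=[CH2:4]>>C[C:7]1(C)[N:8]=[N:3][CH2:4][C@@:6]1(C)C=O`. The step drawn here, read from left to right, is a 1,3-dipolar cycloaddition of a diazo compound to an alkene.

In the diazo compound, C7 carries two methyl groups and no hydrogen, and a double bond joins it to N8. N8 bears the formal plus charge. N3, at the outer end of the chain, bears the formal minus charge and has no substituent. The alkene has two unlike ends. C4 is a bare methylene end with two hydrogens. C6 carries a methyl group and an aldehyde group, so the aldehyde carbon sits right next to the double bond.

Two bonds form in this step, and each one joins the two molecules. C7-C6 forms between the carbon that holds the two methyl groups and the alkene carbon that holds the methyl and aldehyde groups. N3-C4 forms between the outer nitrogen and the methylene end. C7-N8 drops to a single bond, and C6-C4 drops to a single bond. N8-N3 is drawn as a double bond on both sides of the arrow, and the formal charges on N8 and N3 are gone from the drawn product.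

What is new in the product is a neutral five-membered ring of C7, N8, N3, C4 and C6, with the nitrogen-nitrogen double bond inside it. C7 and C6 are now neighbours in that ring, each bearing four groups and no hydrogen, and C6 is drawn as a stereocentre. C4 is a ring methylene between N3 and C6.

On geometries from B3LYP-D3(BJ)/def2-SVP throughout: electronic energies in the gas phase, with barriers from the separated molecules. The barrier of this step: 10.9 kcal/mol at M06-2X/def2-TZVP; 9.9 kcal/mol at ωB97M-V/def2-TZVP; the move, -1.0 kcal/mol. Among the 633 steps of its class computed alike the median move is -1.5 kcal/mol; between -2.0 kcal/mol and -0.9 kcal/mol lie eight of ten: this step lies inside that span. In eight of ten or more of these steps the class's median, added to the barrier at M06-2X/def2-TZVP, gave the barrier at ωB97M-V/def2-TZVP to within 0.6 kcal/mol: on a next step of the class computed alike allow for that much. This step's own sum, 9.4 kcal/mol, misses its barrier at ωB97M-V/def2-TZVP by 0.5 kcal/mol: within the allowance.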